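`C/[N+:5]([CH2-:9])=[CH:8]/C.N#CC[CH:6]=[CH2:4]`

Look at the ring of five atoms in which the bonds change: C8, N5 and C9 come from one partner, C4 and C6 from the other. You have the whole reaction here: `C/[N+:5]([CH2-:9])=[CH:8]/C.N#CC[CH:6]=[CH2:4]>>C[N:5]1[CH2:9][C@@H:6](CC#N)[CH2:4][C@H:8]1C`. The step drawn here, read from left to right, is a 1,3-dipolar cycloaddition of an azomethine ylide to an alkene.

Now take the partners one at a time. In `C/[N+:5]([CH2-:9])=[CH:8]/C` you find three atoms in a row: C9, N5 and C8. N5 carries the positive formal charge and a methyl group, and a double bond joins it to C8. C9 is a methylene end with the negative formal charge, and a single bond joins it to N5. C8 carries a methyl group and one hydrogen. In `N#CC[CH:6]=[CH2:4]` the double bond runs between C6 and C4. C4 is a methylene end, and C6 carries the cyanomethyl group.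

Now go to the product, `C[N:5]1[CH2:9][C@@H:6](CC#N)[CH2:4][C@H:8]1C`, and walk round its ring with me: N5, C9, C6, C4, C8, and back to N5. You can read off the changes from that walk. Two bonds form, C8-C4 and C9-C6. C8-N5 drops to a single bond, and C4-C6 drops to a single bond. In the product, N5 and C9 carry no formal charge, N5 keeps its methyl group, and the drawing gives both C6 and C8 a defined configuration. The path you are following is the exo one, with the cyanomethyl group as its reference group.

You need two conventions for the path. Charges are IAO charges and bond orders are Wiberg bond orders in the IAO basis. The level is B3LYP-D3(BJ)/def2-SVP in the gas phase, the energies are given in electronic energy and a barrier is counted from the complex of the two partners, unless something else is named.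

Keep your eye on two pairs of atoms, C8 with C4 and C9 with C6. 26% into the stretch of the path in which the bonds change, the electronic energy at B3LYP-D3(BJ)/def2-SVP in the gas phase stands at 2.9 kcal/mol above the complex of the two partners; C8-C4 is 2.57 Å long (bond order 0.19), C9-C6 is 2.57 Å long (0.19).

Where does the transition state lie? The transition state comes at 33% of the stretch of the path in which the bonds change. How high is it? The calculation gives a barrier of 3.1 kcal/mol in electronic energy above the complex of the two partners at B3LYP-D3(BJ)/def2-SVP in the gas phase. Beside that figure stands a barrier of 5.0 kcal/mol in electronic energy above the complex of the two partners at ωB97M-V/def2-TZVP//B3LYP-D3(BJ)/def2-SVP in the gas phase. Is this transition state early or late? Early or late is judged here by the bond orders: on average the two forming bonds have come 23% of their way at the transition state (early under 40%, late over 60%), which makes it early; the place on the way, in per cent of the stretch, is a second measure.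

Go on along the path and return to the same pairs, C8 with C4 and C9 with C6. 52% into the stretch of the path in which the bonds change, the electronic energy at B3LYP-D3(BJ)/def2-SVP in the gas phase stands at 0.4 kcal/mol below the complex of the two partners; C8-C4 is 2.27 Å long (bond order 0.48), C9-C6 is 2.26 Å long (0.48). From the point at 52% of that stretch the energy has 57.2 kcal/mol yet to fall to the minimum at the product end of the path. The path carries a reaction energy of -57.6 kcal/mol in electronic energy between the minima at the two ends of the path at B3LYP-D3(BJ)/def2-SVP in the gas phase.

Do C8-C4 and C9-C6 change together or one after the other? Along the path C8-C4 and C9-C6 change together.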